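`COC(=O)C[C:6]#[N+:9][S-:3].CS[CH:4]=[CH2:5]`

Both reactions join methyl vinyl sulfide, `[CH2:5]=[CH:4]SC`, to a nitrile sulfide whose terminal atoms are C6 and S3. The group that varies stands directly on C6, a reacting atom. In one member it is (methoxycarbonyl)methyl, `COC(=O)C[C:6]#[N+:9][S-:3]`, where a methylene separates C6 from the ester group. In the other it is 2-fluorophenyl, `Fc1ccccc1[C:6]#[N+:9][S-:3]`, where a ring carbon is bound to C6 and the fluorine sits on the neighbouring ring carbon. The other partner is the same in both: C4 carries the methylthio group and C5 is the terminal methylene. C6-C4 forms, S3-C5 forms, C6-N9 drops to a double bond, and C4-C5 drops to a single bond. Each product contains a five-membered ring with one nitrogen and one sulfur.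

The forecaster reasoned that the 2-fluorophenyl ring should conjugate with the carbon-nitrogen-sulfur array and stabilise the reactant. Bending at C6 was expected to give up part of this conjugation and raise the barrier. The ortho fluorine should add a further small contribution. The forecaster thought the ester could not conjugate through the saturated methylene, and it reasoned that this dipole would stay less stabilized and more reactive. The forecaster concluded that the (methoxycarbonyl)methyl member would have the lower barrier, and that the gap would arise mainly from the conjugation the aryl dipole would give up.

The level is ωB97M-V/def2-TZVP//B3LYP-D3(BJ)/def2-SVP in the gas phase and the energies are given in electronic energy, unless something else is named; a barrier is counted from the separated molecules. The blind forecast that the (methoxycarbonyl)methyl member would have the lower barrier holds: the barrier in electronic energy above the separated molecules at ωB97M-V/def2-TZVP//B3LYP-D3(BJ)/def2-SVP in the gas phase for the (methoxycarbonyl)methyl member, 9.2 kcal/mol, is lower than that for the 2-fluorophenyl member, 10.9 kcal/mol. The size: the blind forecast of 2.0 kcal/mol for the gap by which the (methoxycarbonyl)methyl member would lie below the other, both barriers taken in electronic energy above the separated molecules at ωB97M-V/def2-TZVP//B3LYP-D3(BJ)/def2-SVP in the gas phase, came out 0.3 kcal/mol too large, which counts as a hit. In the calculation, the barrier in electronic energy above the separated molecules at ωB97M-V/def2-TZVP//B3LYP-D3(BJ)/def2-SVP in the gas phase of the (methoxycarbonyl)methyl member lies 1.7 kcal/mol below that of the 2-fluorophenyl member.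

Bond orders are Wiberg bond orders in the IAO basis and charges are IAO charges, at B3LYP-D3(BJ)/def2-SVP. The varied group stands on C6. The bond to look at next is C6-C4, then S3-C5. At the transition state of the (methoxycarbonyl)methyl member, S3-C5 and C6-C4 are about equally far along. S3-C5 and C6-C4 are about equally far along at the transition state of the 2-fluorophenyl member. In the computed structures, the transition state is early in both members. Across the pair, the two members are about the same in the share of its change in bond order that C6-C4 has made, the share of its change in bond order that S3-C5 has made, the charge on C6, the charge on C4 and the charge on C5, all at the transition state. For the whole step, the reaction energy in electronic energy between the separate, relaxed molecules of the two sides at ωB97M-V/def2-TZVP//B3LYP-D3(BJ)/def2-SVP in the gas phase for the (methoxycarbonyl)methyl member, -54.7 kcal/mol, is lower than that for the 2-fluorophenyl member, -51.3 kcal/mol. Back at the transition state, the charge on S3 at the transition state of the (methoxycarbonyl)methyl member, 0.02 e, is more negative than that at the transition state of the 2-fluorophenyl member, 0.06 e.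

Does the charge on S3 at the transition state go along with the barrier here?

In this pair the lower barrier in electronic energy above the separated molecules at ωB97M-V/def2-TZVP//B3LYP-D3(BJ)/def2-SVP in the gas phase goes with the less positive charge on S3 at the transition state.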